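`Br/[CH:11]=[CH:8]/[CH:9]=[CH:4]\[CH:3]=[CH:6]/[CH3:10]>>Br[CH2:11]/[CH:8]=[CH:9]\[CH:4]=[CH:3]/[CH:6]=[CH2:10]`

`C/[CH:11]=[CH:8]/[CH:9]=[CH:4]\[CH:3]=[CH:6]/[CH3:10]>>C[CH2:11]/[CH:8]=[CH:9]\[CH:4]=[CH:3]/[CH:6]=[CH2:10]`

Each of the two reactions drawn here, read from left to right, is a [1,7]-sigmatropic hydrogen shift.

The bromo member and the methyl member share one stretch of seven carbon atoms, running from C10 through C6, C3, C4, C9 and C8 to C11. Double bonds are drawn at C6-C3, C4-C9 and C8-C11, and each reactant is an open-chain conjugated triene. C10 is a methyl carbon bearing H10. In both members the bond H10-C11 forms and the bond H10-C10 breaks. In the same step C10-C6, C3-C4 and C9-C8 each rises to a double bond, while C6-C3, C4-C9 and C8-C11 each drops to a single bond. The one group that is changed stands on C11: a bromine atom in the bromo member, a methyl group in the methyl member. C11 is the atom that gains the bond to the former H10, and the group sits directly on it. Each product is a conjugated triene with a methylene end at C10, and its C11 is a saturated carbon bearing the former H10 and the group.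

All barriers here come from one level, B3LYP-D3(BJ)/def2-SVP, in the gas phase; the zero of both barriers is the reactant at its lowest located minimum; the geometries come from B3LYP-D3(BJ)/def2-SVP for both kinds of energy, the harmonic frequencies from the same level; a gap is called only where it is larger than 1.0 kcal/mol; for the free energies every molecule counts as an ideal gas at 1 atm and 298.15 K. The bromo member comes to a barrier of 23.5 kcal/mol in electronic energy, the methyl member to one of 24.5 kcal/mol: the two lie 1.0 kcal/mol apart, too close to call. In free energy, the bromo member has a barrier of 23.1 kcal/mol and the methyl member one of 24.2 kcal/mol: the two lie 1.1 kcal/mol apart, and the bromo member has the lower barrier. With the change of the kind of energy the bromo member's barrier moves by -0.4 kcal/mol and the methyl member's by -0.3 kcal/mol: the gap (the methyl member's barrier less the bromo member's) goes from +1.0 kcal/mol to +1.1 kcal/mol and so moves by 0.1 kcal/mol. Taking the counted pairs of the class together, 169 pairs of 71 reactions, the sizes of the moves have these medians: 0.7 kcal/mol for a barrier, 0.3 kcal/mol for a gap; for eight of ten gaps the move is 0.7 kcal/mol or less; 106 of the pairs have a gap that is called in electronic energy: in free energy the order is kept in 83 of these, turned round in none and too close to call in 23; this pair is one of those counted. Should a further pair of this class come up, the gap in electronic energy carries over to free energy as it is, within 0.7 kcal/mol in eight cases of ten; the barriers themselves move at least twice as far: 0.7 kcal/mol in the median against 0.3 kcal/mol; these numbers are on the change of the kind of energy alone, not on how true the harmonic treatment is. With 0.1 kcal/mol, the move of this pair's gap lies within the allowance of 0.7 kcal/mol; and an order that cannot be called in electronic energy is called in free energy: the lower barrier is the bromo member's.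

How often such an estimate holds was counted on some computed cases of the class; for further cases it may hold less often.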